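The tert-butyl member: `CC(C)(C)[C:9]#[N+:7][CH-:6][CH:1]=[C:3](C)[CH3:4]>>CC(C)(C)/[CH:9]=[N:7]/[CH:6]=[CH:1]\[C:3](C)=[CH2:4]`. The cyano member: `C[C:3]([CH3:4])=[CH:1][CH-:6][N+:7]#[C:9]C#N>>C[C:3](=[CH2:4])/[CH:1]=[CH:6]\[N:7]=[CH:9]\C#N`. One class holds both reactions shown: taken from left to right as drawn, either one is a [1,6] shift of hydrogen from a methyl group, cis to the dipole on the far carbon of the vinyl group, to the nitrile carbon of a C-vinyl nitrile ylide, giving a 2-azatriene.

Same chain in both the tert-butyl member and the cyano member: C9, N7, C6, C1, C3, C4, with H4 on C4 on the left-hand side and on C9 on the right-hand side. The left-hand side of each is the ylide, with a formal plus on N7, a formal minus on C6, a triple bond between C9 and N7, and a double bond between C1 and C3. The right-hand side of each is a neutral open chain with no formal charges. Bonds, told once for both: H4-C9 forms and H4-C4 breaks. C4-C3 rises to a double bond, which makes C4 a methylene end. C1-C6 rises to a double bond. C3-C1 drops to a single bond. The triple bond between C9 and N7 is a double bond on the right-hand side.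

Now the one group that is changed: the tert-butyl member has a tert-butyl group on C9, and the cyano member has a cyano group there. On both sides that group sits directly on C9, an atom whose bonds change, and it is one bond away from N7. On the right-hand side it shares C9 with the former H4.

What is compared throughout is the electronic reaction energy at B3LYP-D3(BJ)/def2-SVP; the same structures, those optimised in the gas phase, are used in both media; one definition serves both members: right-hand side less left-hand side, taken between the reactant and the product, each at its lowest located minimum; lower means more negative or less positive, and a lower member is named only where the two differ by more than 1.0 kcal/mol. Taken in the gas phase, the reaction energy is -22.6 kcal/mol in the tert-butyl member's case and -21.4 kcal/mol in the cyano member's; the difference comes to 1.2 kcal/mol, and the lower value belongs to the tert-butyl member. In a conductor-like polarizable continuum model of acetonitrile, -22.0 kcal/mol is computed as the reaction energy of the tert-butyl member, -21.1 kcal/mol as that of the cyano member; neither is named as the lower, since 0.9 kcal/mol is too close to call. The difference, the cyano member's reaction energy less the tert-butyl member's, is what a formal exchange would cost or give: the cyano member's reaction forwards together with the tert-butyl member's backwards. As the medium changes, the tert-butyl member's reaction energy shifts by +0.6 kcal/mol, the cyano member's by +0.3 kcal/mol; the difference between the two changes by 0.3 kcal/mol, from +1.2 kcal/mol to +0.9 kcal/mol. For this class the count runs over 123 pairs, which draw on 113 reactions: the median sizes are 0.3 kcal/mol for the shift of a reaction energy and 0.3 kcal/mol for the change of a difference; in eight pairs out of ten the change stays at 0.7 kcal/mol or less; 88 pairs can be ranked in the gas phase, and in the conductor-like model of acetonitrile the ranking is unchanged in 78, reversed in none and lost, as too close, in 10; this pair is one of the pairs counted for the class. On a further pair from this class, no correction is applied: the difference in the gas phase is taken over in the conductor-like model of acetonitrile, and eight times out of ten that misses by 0.7 kcal/mol or less; the ranking is kept in 78 of 88 ranked pairs; here the difference is no steadier than a single reaction energy, whose median shift is 0.3 kcal/mol against 0.3 kcal/mol; the 0.7 kcal/mol reflects how the differences scatter, not how accurate the continuum model is. Carried over unchanged, this pair's difference would be off by 0.3 kcal/mol, within the 0.7 kcal/mol allowed; in the gas phase the lower reaction energy belongs to the tert-butyl member; in the conductor-like model of acetonitrile the call is too close.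

How often such an estimate holds was counted on some computed cases of the class; for further cases it may hold less often.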